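What exactly is drawn? The step is `C[C:8]1(C)[C:4](=O)[CH:9]=[C:5]1c1ccc([N+](=O)[O-])cc1>>C[C:8](C)=[C:5](c1ccc([N+](=O)[O-])cc1)[CH:9]=[C:4]=O`. C8 carries two methyl groups and is bonded to C4, the carbonyl carbon. C5, the neighbour of C8 in the four-membered ring, carries a para-nitrophenyl group. C9 lies between C4 and C5 and carries one hydrogen. What must change? C4-C8 breaks, C4-C9 rises to a double bond, C5-C8 rises to a double bond, and C9-C5 drops to a single bond.

The step drawn here, read from left to right, is an electrocyclic ring opening of a cyclobutenone to a vinylketene.

What could be guessed from the structures alone? The forecaster reasoned that opening the four-membered ring would release energy. It thought that building the ketene would spend part of that gain. It expected the new alkene bearing the two methyl groups to help, so the opening should run downhill in electronic energy. The forecaster judged that outward rotation of the methyl groups and conjugation with the aryl ring would stabilize the saddle point, but it was mistaken to think that both methyl groups could turn outward, since they share C8 and one must turn inward.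

Before any number is accepted, its terms have to be fixed. Unless something else is named, an energy here is an electronic energy at ωB97M-V/def2-TZVP on geometries from B3LYP-D3(BJ)/def2-SVP in the gas phase, and a barrier is counted from the reactant at its lowest located minimum.

How high is the saddle point on those terms? The calculation gives a barrier of 30.9 kcal/mol in electronic energy above the reactant at its lowest located minimum at ωB97M-V/def2-TZVP//B3LYP-D3(BJ)/def2-SVP in the gas phase. On the height of the climb, the blind forecast of 28.0 kcal/mol for the barrier in electronic energy above the reactant at its lowest located minimum at ωB97M-V/def2-TZVP//B3LYP-D3(BJ)/def2-SVP in the gas phase was 2.9 kcal/mol too low.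

Yet a bare electronic energy treats the nuclei as motionless. Zero-point energy is the vibrational energy that a molecule retains even in its lowest state. With it included, the climb comes out as a barrier of 29.2 kcal/mol in electronic energy with zero-point energy above the reactant at its lowest located minimum at ωB97M-V/def2-TZVP//B3LYP-D3(BJ)/def2-SVP in the gas phase. Next comes a barrier of 29.1 kcal/mol in enthalpy above the reactant at its lowest located minimum at ωB97M-V/def2-TZVP//B3LYP-D3(BJ)/def2-SVP in the gas phase.

What does free energy give? The harmonic treatment yields a barrier of 29.4 kcal/mol in free energy (harmonic, 1 atm) above the reactant at its lowest located minimum at ωB97M-V/def2-TZVP//B3LYP-D3(BJ)/def2-SVP in the gas phase. Does the standard state matter? Its other choice brings a barrier of 29.4 kcal/mol in free energy (harmonic, 1 M) above the reactant at its lowest located minimum at ωB97M-V/def2-TZVP//B3LYP-D3(BJ)/def2-SVP in the gas phase. Do the low modes need separate care? Their treatment after Grimme gives a barrier of 29.3 kcal/mol in free energy (low modes after Grimme, 1 atm) above the reactant at its lowest located minimum at ωB97M-V/def2-TZVP//B3LYP-D3(BJ)/def2-SVP in the gas phase. The same treatment at the other standard state gives a barrier of 29.3 kcal/mol in free energy (low modes after Grimme, 1 M) above the reactant at its lowest located minimum at ωB97M-V/def2-TZVP//B3LYP-D3(BJ)/def2-SVP in the gas phase.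

One question remains about the count: where does it start? The minimum at the reactant end of the path is a starting point of its own, and from it the calculation has a barrier of 30.9 kcal/mol in electronic energy above the minimum at the reactant end of the path at ωB97M-V/def2-TZVP//B3LYP-D3(BJ)/def2-SVP in the gas phase.

Where does the step lead? The path has a reaction energy of 2.0 kcal/mol in electronic energy between the minima at the two ends of the path at ωB97M-V/def2-TZVP//B3LYP-D3(BJ)/def2-SVP in the gas phase. The lighter geometry level has a reaction energy of 0.9 kcal/mol in electronic energy between the minima at the two ends of the path at B3LYP-D3(BJ)/def2-SVP in the gas phase. The two sides have a reaction energy of 1.9 kcal/mol in electronic energy between the separate, relaxed molecules of the two sides at ωB97M-V/def2-TZVP//B3LYP-D3(BJ)/def2-SVP in the gas phase. The blind forecast of -4.0 kcal/mol for the reaction energy in electronic energy between the separate, relaxed molecules of the two sides at ωB97M-V/def2-TZVP//B3LYP-D3(BJ)/def2-SVP in the gas phase was 5.9 kcal/mol too low.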